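`CC/[C:1](C(=[OH+])[CH:2]=[CH2:3])=[CH:6]\C(F)(F)F`

You are looking at a cation with an ethyl group on C1 and a trifluoromethyl group on C6: `CC/[C:1](C(=[OH+])[CH:2]=[CH2:3])=[CH:6]\C(F)(F)F>>CC[C:1]1=C(O)[CH+:2][CH2:3][C@H:6]1C(F)(F)F`. As drawn, from left to right, this step is a Nazarov cyclisation.

Read the left side with me. What stands at each reacting atom? C1 carries the ethyl group, a double bond to C6 and a single bond to the carbon that bears the oxygen. C6 carries one hydrogen and the trifluoromethyl group. C2 carries one hydrogen and is bonded to that same oxygen-bearing carbon. C3 is a methylene end, double-bonded to C2.

Where is the positive charge as drawn? It stands on the oxygen, which has a hydrogen of its own and a double bond to its carbon. So the carbon chain runs from C6 through C1, the oxygen-bearing carbon and C2 to C3, with a carbon-carbon double bond on each side of the oxygen-bearing carbon. The two ends of that chain are C3 and C6, and as drawn on the left they share no bond.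

Which bonds change? C3-C6 forms. C3-C2 drops to a single bond, and C1-C6 drops to a single bond. No bond breaks.

What is new on the right? The product holds a ring of five carbon atoms, closed by the new C3-C6 bond. C6 bears its hydrogen and the trifluoromethyl group, and C3 is now a ring methylene. C1 keeps the ethyl group and has a double bond to the carbon that now bears a hydroxyl group. The positive charge stands on C2.

The geometries come from B3LYP-D3(BJ)/def2-SVP; the barriers, electronic energies in the gas phase, count from the reactant at its lowest located minimum. The barrier of this step: 15.7 kcal/mol at B3LYP/def2-SVP; 14.2 kcal/mol at B3LYP-D3(BJ)/def2-SVP; the move, -1.5 kcal/mol. In its class, 133 steps computed alike, the same change comes to -1.4 kcal/mol in the median and to between -2.2 kcal/mol and -0.6 kcal/mol in eight of ten: this step lies inside that span. For a next step of this class computed alike: add the class's median to the barrier at B3LYP/def2-SVP and allow for 0.8 kcal/mol: in eight of ten or more of these steps the sum lay that near the barrier at B3LYP-D3(BJ)/def2-SVP. For this step too the sum came within the allowance: 14.3 kcal/mol, 0.1 kcal/mol from its barrier at B3LYP-D3(BJ)/def2-SVP; taken as it is, the barrier at B3LYP/def2-SVP misses that at B3LYP-D3(BJ)/def2-SVP by 1.5 kcal/mol; this step is one of the 133 steps counted.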